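`O=[C:1]1[CH2:7][CH2:2][C@@H:8]1F`

Look at C8, the ring carbon next to the carbonyl, and at what hangs on it. In `O=[C:1]1[CH2:7][CH2:2][C@@H:8]1F` it carries a fluorine, in `O=[C:1]1[CH2:7][CH2:2][C@@H:8]1OC(F)(F)F` a trifluoromethoxy group, in `CC(C)(C)[C@H:8]1[CH2:2][CH2:7][C:1]1=O` a tert-butyl group and in `CN(C)C(=O)[C@@H:8]1[CH2:2][CH2:7][C:1]1=O` a dimethylcarbamoyl group. Each molecule is a four-membered ring ketone. The neighbours of C8 are the same every time: C1, the carbonyl carbon, and C2, a methylene, which is joined to C7, the other methylene.

What happens to the ring? Take the fluoro member as your model: `O=[C:1]1[CH2:7][CH2:2][C@@H:8]1F>>O=[C:1]=[CH2:7].F[CH:8]=[CH2:2]`. Two bonds break, C7-C2 and C8-C1. C7-C1 rises to a double bond, and C2-C8 rises to a double bond. You end with ketene and an alkene that still carries the group on C8.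

So what differs, and how do you sort the members? Sort them by the atom that ties the group to C8. The fluoro and trifluoromethoxy members put a heteroatom there, fluorine in one and oxygen in the other. The tert-butyl and dimethylcarbamoyl members put a carbon there: a saturated carbon with three methyl groups in one, a carbonyl carbon bearing nitrogen in the other.

What would you predict from the drawings alone? Hear how a forecaster went about it. The forecaster reasoned that the group on C8 would decide the barrier. It reasoned that anything able to spread or donate into a half-filled orbital developing at C8 should lower it. The forecaster judged that the dimethylcarbamoyl member would be lowest, since its carbonyl on C8 should spread that centre over the amide system. The forecaster expected that the trifluoromethoxy member would come second, since its oxygen lone pairs should still donate despite the drain from the trifluoromethyl group. The forecaster argued that the fluoro member would come third, since its inductive pull should work against positive character at C8. The forecaster thought that the tert-butyl member would be highest, on the mistaken premise that a saturated group could offer no electronic stabilisation of the transition state; an alkyl group can in fact stabilise a developing radical or positive centre by hyperconjugation.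

How high is each climb, then? The terms come in here: what follows is electronic energy at ωB97M-V/def2-TZVP on geometries from B3LYP-D3(BJ)/def2-SVP in the gas phase wherever nothing else is named, with each barrier counted from the reactant at its lowest located minimum.

Now the order of the four. The blind forecast that the barriers would rise in the order the dimethylcarbamoyl member, the trifluoromethoxy member, the fluoro member and the tert-butyl member holds as far as the calculation tells them apart: in rising order of the barrier in electronic energy above the reactant at its lowest located minimum at ωB97M-V/def2-TZVP//B3LYP-D3(BJ)/def2-SVP in the gas phase: the dimethylcarbamoyl member, 54.2 kcal/mol; the trifluoromethoxy member, 56.9 kcal/mol, and the fluoro member, 57.0 kcal/mol, about the same; the tert-butyl member, 58.2 kcal/mol. The calculation gives a range of 4.0 kcal/mol between the lowest and the highest value of the barrier in electronic energy above the reactant at its lowest located minimum at ωB97M-V/def2-TZVP//B3LYP-D3(BJ)/def2-SVP in the gas phase in the series.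

Now the reaction energies. In rising order of the reaction energy in electronic energy between the separate, relaxed molecules of the two sides at ωB97M-V/def2-TZVP//B3LYP-D3(BJ)/def2-SVP in the gas phase: the fluoro member, 23.3 kcal/mol, and the trifluoromethoxy member, 23.8 kcal/mol, about the same; the tert-butyl member, 27.6 kcal/mol; the dimethylcarbamoyl member, 29.2 kcal/mol. Does the reaction energy go along with the barrier here? Among the four members, in three of the five pairs that differ in both, the lower barrier in electronic energy above the reactant at its lowest located minimum at ωB97M-V/def2-TZVP//B3LYP-D3(BJ)/def2-SVP in the gas phase goes with the higher reaction energy between the separate, relaxed molecules of the two sides, in the other two with the lower: the two do not go one way together.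

Turn now to the transition state, where you can look at C7-C2 and C8-C1 directly. One term for this part: by bond order is meant the Wiberg bond order in the IAO basis, at B3LYP-D3(BJ)/def2-SVP. How long is C8-C1 at that point? In rising order of the length of C8-C1 at the transition state: the fluoro member, 1.75 Å, and the tert-butyl member, 1.76 Å, and the trifluoromethoxy member, 1.78 Å, about the same; the dimethylcarbamoyl member, 1.83 Å. How far has the same bond come? In rising order of the share of its change in bond order that C8-C1 has made at the transition state: the fluoro member, 36%, and the tert-butyl member, 37%, and the trifluoromethoxy member, 38%, about the same; the dimethylcarbamoyl member, 44%. And C7-C2? C7-C2 stands at 65% of its change in bond order at the transition state of the fluoro member, and C7-C2 stands at 65% of its change in bond order at the transition state of the trifluoromethoxy member. For the two members with carbon on C8, C7-C2 stands at 68% of its change in bond order at the transition state of the tert-butyl member, and C7-C2 stands at 67% of its change in bond order at the transition state of the dimethylcarbamoyl member. Take the dimethylcarbamoyl member on its own: at the transition state of the dimethylcarbamoyl member, C8-C1 is less advanced than C7-C2. Where does the saddle point sit on the path? The transition state is central in all four members.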